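Start with the drawing, as with any new substrate: `[CH2:9]=[NH+:6][CH2-:8].C[C:3]#[C:5]CO>>C[C:3]1=[C:5](CO)[CH2:8][NH:6][CH2:9]1`. On the left, C9 and C8 are plain methylene carbons, each with two hydrogens and no other group, and both sit on N6, which carries one hydrogen. As drawn, C9 is double-bonded to N6, N6 bears the plus charge and C8 bears the minus charge. The other partner has a different group on each end of its triple bond: C3 carries a methyl group and C5 carries a hydroxymethyl group. The hydroxyl oxygen sits on that side chain, with one carbon between it and C5.

On the right, C9 is bonded to C3 and C8 is bonded to C5, so two new carbon-carbon bonds form and a ring closes. That ring has five atoms: C3, C5, C8, N6 and C9. C3-C5 is drawn triple on the left and double on the right, and C9-N6 is drawn double on the left and single on the right. N6 keeps its hydrogen, the methyl group stays on C3, the hydroxymethyl group stays on C5, and neither formal charge remains.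

The step drawn here, read from left to right, is a 1,3-dipolar cycloaddition of an azomethine ylide to an alkyne.

For anyone planning to use this step, two things are open: the height of the climb and the place of the transition state. For the heights, unless something else is named, an energy here is an electronic energy at B3LYP-D3(BJ)/def2-SVP in the gas phase and a barrier is counted from the complex of the two partners. The path runs in one stage.

How high is the climb to the transition state? The calculation finds a barrier that comes to 4.0 kcal/mol above the complex of the two partners, in electronic energy at B3LYP-D3(BJ)/def2-SVP in the gas phase. Beside it stands a barrier that comes to 4.8 kcal/mol above the complex of the two partners, in electronic energy at ωB97M-V/def2-TZVP//B3LYP-D3(BJ)/def2-SVP in the gas phase.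

For the state of the bonds, bond orders are Wiberg bond orders in the IAO basis.

Where on the path does the transition state lie? 28% of the stretch of the path in which the bonds change lies before the transition state. In terms of bond order, the two forming bonds have made 19% of their change in bond order at the transition state, on average: by that measure (under 40% early, over 60% late) it is early; where it lies on the way, in per cent of the stretch, is another measure.

The atoms to watch from here on are the two methylene carbons C9 and C8 and the two alkyne carbons C3 and C5. 49% into the stretch of the path in which the bonds change, the electronic energy at B3LYP-D3(BJ)/def2-SVP in the gas phase stands at 1.0 kcal/mol below the complex of the two partners; C9-C3 is 2.21 Å long (bond order 0.46), C8-C5 is 2.27 Å long (0.44). Stay with the same pairs, C9 with C3 and C8 with C5. 100% into that stretch the energy stands at -60.2 kcal/mol; C9-C3 is 1.58 Å long (bond order 0.96), C8-C5 is 1.63 Å long (0.94).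

The point at 100% of that stretch is not the path's end: its energy stands 17.4 kcal/mol above the minimum at the product end of the path. The step has a reaction energy that comes to -77.6 kcal/mol between the minima at the two ends of the path, in electronic energy at B3LYP-D3(BJ)/def2-SVP in the gas phase.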